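`C[Si](C)(C)O[C:6]([O:7][CH2:5][C:9]#[CH:1])=[CH2:4]`

How far is the barrier of this step corrected between two kinds of energy, and what margin do I keep for a further reaction of the same class?

Let us begin with the ring of atoms in which the bonds change: at the saddle point the six reacting atoms C4, C6, O7, C5, C9 and C1 form it, in that order around, in this reaction: `C[Si](C)(C)O[C:6]([O:7][CH2:5][C:9]#[CH:1])=[CH2:4]>>C[Si](C)(C)O[C:6](=[O:7])[CH2:4][CH:1]=[C:9]=[CH2:5]`. The step drawn here, read from left to right, is a propargyl Claisen-type [3,3]-sigmatropic rearrangement to an allene.

Take the reactant atom by atom. C6 has three neighbours: C4, O7 and a second oxygen, which bears the trimethylsilyl group. That oxygen and its silicon stand outside the six reacting atoms. C6 is joined to C4 by a double bond, and C4 is a methylene end with two hydrogens. O7 has two single bonds, one to C6 and one to C5, and so links the two parts of the molecule. C5 is a methylene carbon with two hydrogens, and its other carbon neighbour is C9. C9 is joined to C1 by a triple bond, and C1 is the alkyne end with one hydrogen. C4 and C1 carry hydrogens alone, and the silyl group is the one substituent on the reacting frame.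

Now the changes, as the two drawings give them. One bond forms, one breaks, and four change their order. C4-C1 forms, a new carbon-carbon bond between the two ends of the chain. O7-C5 breaks. C6-O7 rises to a double bond. C5-C9 rises to a double bond. C4-C6 drops to a single bond. C9-C1 drops from a triple to a double bond.

The product `[CH2:5]=[C:9]=[CH:1][CH2:4][C:6](=[O:7])O[Si](C)(C)C` has an allene unit, with C1, C9 and C5 joined by two double bonds, and a carbonyl group at C6. C4 is now a methylene link between C6 and C1, C1 bears one hydrogen, and C5 is a methylene end. The trimethylsilyl group stays on its oxygen at C6, now as part of an ester group.

Counted from the reactant at its lowest located minimum; in this class one molecule passes through the saddle point; all at B3LYP-D3(BJ)/def2-SVP, geometries and harmonic frequencies too, as an ideal gas at 298.15 K and 1 atm. A Gibbs free energy of activation adds to the electronic barrier the changes in zero-point energy, thermal enthalpy and, times minus the temperature, entropy. 21.6 kcal/mol in electronic energy, 21.8 kcal/mol in free energy: a correction of +0.2 kcal/mol. By itself the entropy term is +1.7 kcal/mol: on one molecule's way to the saddle point, translation and nearly all rotation stay as they were. 177 reactions counted for the class: a median correction of -0.6 kcal/mol, four in five between -1.4 kcal/mol and +0.5 kcal/mol; here it lies inside that range. For a further reaction of the class: its electronic barrier less 0.6 kcal/mol, margin 1.1 kcal/mol: enough in at least four of five counted reactions. For this reaction the median correction gives 21.0 kcal/mol, the computed barrier 21.8 kcal/mol: a gap of 0.8 kcal/mol, inside the margin.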